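`[H]/[N:8]=[N:6]/C(=O)CN.[NH3:1]`

Let us start from what is drawn. In both reactions ammonia, `[NH3:1]`, adds across a diazene. The bond N6-N1 forms, the bond N8-H1 forms, the bond N1-H1 breaks, and the reacting atoms make a ring of four atoms at the transition state. The one thing we change is the group on N6, an atom that itself receives a new bond. In `[H]/[N:8]=[N:6]/C(=O)CN` it is the 2-aminoacetyl group, with its carbonyl carbon bonded directly to N6. In `[H]/[N:8]=[N:6]/CN(C)N` it is the (1-methylhydrazinyl)methyl group, with a saturated methylene carbon on N6 and the hydrazine nitrogen one atom further out.

What would we say from the structures alone? The forecaster reasoned that the barrier depends on how willingly N6 takes up electron density from N1. It also thought that the negative charge arriving on N8 has to be accommodated. The forecaster judged the methylene carbon to be electronically neutral, so that N6 would be a poor electrophile there. The acyl group was expected to conjugate with the nitrogen-nitrogen double bond and to pull density away from it. The forecaster concluded that the acyl member should have the clearly lower barrier.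

A word on conventions before any energy: unless something else is named, an energy here is an electronic energy at ωB97M-V/def2-TZVP on geometries from B3LYP-D3(BJ)/def2-SVP in the gas phase, and a barrier is counted from the complex of the two partners. On the ordering, the blind forecast that the 2-aminoacetyl member would have the lower barrier holds: the barrier in electronic energy above the complex of the two partners at ωB97M-V/def2-TZVP//B3LYP-D3(BJ)/def2-SVP in the gas phase for the 2-aminoacetyl member, 44.4 kcal/mol, is lower than that for the (1-methylhydrazinyl)methyl member, 63.8 kcal/mol. As for the size of the difference, the blind forecast of 4.0 kcal/mol for the gap by which the 2-aminoacetyl member would lie below the other, both barriers taken in electronic energy above the complex of the two partners at ωB97M-V/def2-TZVP//B3LYP-D3(BJ)/def2-SVP in the gas phase, came out 15.4 kcal/mol too small. From one member to the other, the barrier in electronic energy above the complex of the two partners at ωB97M-V/def2-TZVP//B3LYP-D3(BJ)/def2-SVP in the gas phase of the 2-aminoacetyl member lies 19.4 kcal/mol below that of the (1-methylhydrazinyl)methyl member.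

Now we look at each transition state. For what comes next, by bond order is meant the Wiberg bond order in the IAO basis, by charge the IAO charge, at B3LYP-D3(BJ)/def2-SVP. The changed group stands on N6, and we ask about N6-N1. In the calculation, N6-N1 is further along than N8-H1 at the transition state of the 2-aminoacetyl member, and N6-N1 is further along than N1-H1 at the transition state of the 2-aminoacetyl member. Turning to the other member, at the transition state of the (1-methylhydrazinyl)methyl member, N8-H1 is less advanced than N6-N1, and at the transition state of the (1-methylhydrazinyl)methyl member, N1-H1 is less advanced than N6-N1. On the position along the path, the transition state is central in both members. Set side by side, the two members are about the same in the share of its change in bond order that N8-H1 has made, the share of its change in bond order that N6-N1 has made, the share of its change in bond order that N1-H1 has made, the charge on H1 and the charge on N1, all at the transition state.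

That leaves the two diazene nitrogens. At the substituted one, the charge on N6 at the transition state of the (1-methylhydrazinyl)methyl member, -0.10 e, is more negative than that at the transition state of the 2-aminoacetyl member, -0.05 e. At the terminal one, which receives H1, the charge on N8 at the transition state of the 2-aminoacetyl member, -0.66 e, is more positive than that at the transition state of the (1-methylhydrazinyl)methyl member, -0.70 e. Where the step ends also differs: the reaction energy in electronic energy between the minima at the two ends of the path at ωB97M-V/def2-TZVP//B3LYP-D3(BJ)/def2-SVP in the gas phase for the 2-aminoacetyl member, -8.7 kcal/mol, is lower than that for the (1-methylhydrazinyl)methyl member, 5.2 kcal/mol.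

Which charge on N8 goes with which barrier in this pair?

In this pair the lower barrier in electronic energy above the complex of the two partners at ωB97M-V/def2-TZVP//B3LYP-D3(BJ)/def2-SVP in the gas phase goes with the less negative charge on N8 at the transition state.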